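On the left of `c1cc(C[C:6][F:1])co1.CC[SiH3:4]>>CC[SiH2:4][C@@H:6](Cc1ccoc1)[F:1]`, C6 carries just two groups: F1 and a methylene group that leads on to a furan ring. Si4 carries an ethyl group, two other hydrogens and H4. On the right, C6 holds F1, the methylene group, Si4 and the former H4. Partner A is `[F:1][C:6]Cc1ccoc1`, which bears F1 and C6, and partner B is `CC[SiH3:4]`, which bears H4 and Si4. The step drawn here, read from left to right, is an insertion of a singlet carbene into the Si-H bond of a hydrosilane.

Reading the drawing as a bench chemist, two bonds form, C6-Si4 and C6-H4, and one breaks, Si4-H4. Both new bonds end on C6. How long are these three bonds at the saddle point? Which way does charge move between the partners? What does it cost to bend each partner into shape?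

Start with the lengths. Partner B starts out with Si4-H4 measuring 1.50 Å at the reactant end of the path. The finished product has C6-Si4 measuring 1.93 Å at the product end of the path and C6-H4 measuring 1.11 Å. Between those two ends, the optimised structure of the saddle point has 2.60 Å for C6-Si4 and 2.04 Å for C6-H4 and 1.51 Å for Si4-H4 at the transition state.

The bond orders are of Wiberg's kind, in the IAO basis and the charges are IAO charges, at B3LYP-D3(BJ)/def2-SVP. How far has each bond come by then? C6-Si4 stands at 22% of its change in bond order at the transition state. For the two bonds to H4, C6-H4 stands at 12% of its change in bond order, and Si4-H4 stands at 13% of its change in bond order. At the transition state, Si4-H4 and C6-H4 are about equally far along. On average the three forming and breaking bonds stand at 16% of their change in bond order at the transition state. Where does that leave the saddle point between the two ends of the path? The saddle point is early.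

Which way has charge moved by this point? Partner B has given up 0.03 e of charge at the transition state, and partner A has taken up 0.03 e of charge at the transition state. For the orbitals of the two partners, the gap from the HOMO of partner B to the LUMO of partner A at B3LYP-D3(BJ)/def2-SVP, 6.1 eV, is smaller than the gap from the HOMO of partner A to the LUMO of partner B at B3LYP-D3(BJ)/def2-SVP, 7.3 eV.

Now the energy. Energies are given in electronic energy at ωB97X-D/def2-TZVP//B3LYP-D3(BJ)/def2-SVP in the gas phase and a barrier is counted from the complex of the two partners, unless something else is named. How high is the climb to this saddle point? The calculation finds a barrier that comes to 1.7 kcal/mol above the complex of the two partners, in electronic energy at ωB97X-D/def2-TZVP//B3LYP-D3(BJ)/def2-SVP in the gas phase. What does the bending cost? The electronic distortion energy of partner A at B3LYP-D3(BJ)/def2-SVP in the gas phase, 0.9 kcal/mol, and that of partner B, 1.4 kcal/mol, are about the same. Alongside it stands an electronic interaction energy of -5.9 kcal/mol between the two distorted partners at the transition state at B3LYP-D3(BJ)/def2-SVP in the gas phase. And where does the step end? The computed path closes with a -79.1 kcal/mol reaction energy between the minima at the two ends of the path, in electronic energy at ωB97X-D/def2-TZVP//B3LYP-D3(BJ)/def2-SVP in the gas phase.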